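Let us begin at the reactant end, where you have two separate molecules and every bond is still as drawn. The first is `[H]/[O+]=[C:2](\[C@H](C)O)[NH:7][O-:8]`. Look at C2: it carries a protonated oxygen drawn with a positive charge, a side chain with a methyl and a hydroxyl group, and the nitrogen N7. N7 in turn carries O8, which is drawn with a negative charge. The second molecule is dihydrogen, `[H][H]`, with its two atoms named Ha and Hb.

Now look at the product, `CC(O)[CH:2](O)[NH:7][OH:8]`. What has happened to the dihydrogen? It has been split across the other molecule. Ha-Hb breaks. O8-Ha forms, and the oxygen is a neutral hydroxyl oxygen in the product. C2-Hb forms, and the carbon ends with four single bonds. Trace the reacting atoms round: C2, N7, O8, Ha, Hb and back to C2. That is a ring of five atoms at the transition state.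

So you have three questions to carry along the path. Where on the path does the transition state lie? How high is it? And how far has each of the three bonds come when you get there?

Two conventions come next. On the bonds, by bond order is meant the Wiberg bond order in the IAO basis. On the energies, barriers are counted from the complex of the two partners; unless something else is named they are given in electronic energy, in the gas phase, at B3LYP-D3(BJ)/def2-SVP.

Start close to the reactant end and look at where the two hydrogen atoms stand relative to O8 and C2: 3% into the stretch of the path in which the bonds change, the electronic energy at B3LYP-D3(BJ)/def2-SVP in the gas phase stands at 12.0 kcal/mol above the complex of the two partners; O8-Ha is 1.81 Å long (bond order 0.09), C2-Hb is 2.29 Å long (0.04), Ha-Hb is 0.79 Å long (0.90).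

Move on along the path and keep your eye on the same three distances. Where does the top come? In the calculation, the transition state comes at 52% of the stretch of the path in which the bonds change. What do the bonds look like there? You find that 52% into the stretch of the path in which the bonds change, the electronic energy at B3LYP-D3(BJ)/def2-SVP in the gas phase stands at 23.2 kcal/mol above the complex of the two partners; O8-Ha is 1.35 Å long (bond order 0.38), C2-Hb is 1.74 Å long (0.29), Ha-Hb is 0.96 Å long (0.54). As for the bond that breaks and the new bond to oxygen, Ha-Hb and O8-Ha are about equally far along at the transition state. And as a whole, judged by how far the bond changes have come, the transition state is early.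

How high is the top, then? The path's own answer is a barrier in electronic energy above the complex of the two partners at B3LYP-D3(BJ)/def2-SVP in the gas phase that comes to 23.2 kcal/mol. A second treatment on the same geometries yields a barrier in electronic energy above the complex of the two partners at ωB97M-V/def2-TZVP//B3LYP-D3(BJ)/def2-SVP in the gas phase that comes to 23.7 kcal/mol.

Does the path pause anywhere between the two ends? The computed profile says that the path has a single stage.

You can also ask where each bond passes the midpoint of its own change. For the dihydrogen bond, Ha-Hb reaches half of its change at 56% of the stretch of the path in which the bonds change. For the two new bonds, O8-Ha reaches half of its change at 57% of that stretch, and C2-Hb reaches half of its change at 64% of that stretch.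

Finally go to the product end and look once again at the two hydrogen atoms, each now beside its new neighbour: 95% into the stretch of the path in which the bonds change, the electronic energy at B3LYP-D3(BJ)/def2-SVP in the gas phase stands at 7.9 kcal/mol below the complex of the two partners; O8-Ha is 1.00 Å long (bond order 0.81), C2-Hb is 1.24 Å long (0.82), Ha-Hb is 1.55 Å long (0.05).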